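I take the drawn step as it stands: `CC(C1=C(C)C(C(C)=C(C1=O)Br)=O)(C[C:7]([O-:8])=[O:6])C.[CH3:9][Br:3]>>CC(C)(C[C:7]([O:8][CH3:9])=[O:6])C1C(=O)C(=C(C)C(=O)C=1C)Br.[Br-:3]`. O8 is one of the two oxygens on C7, and it carries the formal negative charge. C7 is bonded to a methylene group. That methylene sits on a carbon with two methyl groups, and this carbon is joined to a six-membered ring with two ring carbonyl groups and a ring bromine. C9 is the other reacting centre: a methyl carbon with three hydrogens and Br3 on it. Now the bonds. O8-C9 forms. C9-Br3 breaks. What happens here is a displacement of halide from an alkyl halide by a carboxylate.

I have questions, and I take them one at a time. How long are the two changing bonds at the transition state? What is the angle at C9 between O8 and Br3? The bromomethane carries C9-Br3 at 1.96 Å at the path's reactant end. The optimised structure has 2.01 Å for O8-C9 and 2.40 Å for C9-Br3 at the saddle point, with O8-C9-Br3 at 175° at the saddle. Beside them stands an O8-C9 distance of 1.45 Å at the path's end.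

Next, the bonding at the transition state. One convention: GFN2-xTB supplied charges and Wiberg bond orders. I find an O8-C9 bond order of 0.32 at the transition state and a C9-Br3 bond order of 0.57. What about the carboxylate group itself? Its two bonds to C7 are the ones I check now. I find a C7-O8 bond order of 1.44 and a C7-O6 bond order of 1.52.

Which partner gives electrons? The substrate has given up charge at the transition state, and the bromomethane has taken up charge at the saddle point.

One question remains: how high does the barrier lie? Both energies and geometries come from the neural network potential OrbMol v2. For the energy, numbers mean gas-phase electronic energy, counted from the partners' complex, save where noted. The calculation returns a barrier of 14.4 kcal/mol. The barrier comes from a single initial conformer. The potential was trained to match ωB97M-V/def2-TZVPD.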